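Start with what sits around the reacting atoms. In `Cc1cccc[n:2]1` the ring nitrogen N2 has a methyl group on the ring carbon next door. In `C=CC[CH2:8][Cl:9]` the chlorine Cl9 sits on C8, a methylene carbon at the end of a chain, and the next carbon along is another methylene that leads on to the terminal double bond. Drawn out with labels, the step is `Cc1cccc[n:2]1.C=CC[CH2:8][Cl:9]>>C=CC[CH2:8][n+:2]1ccccc1C.[Cl-:9]`. N2-C8 forms and C8-Cl9 breaks, which leaves the nitrogen in a positively charged ring and chloride as a separate anion.

The step drawn here, read from left to right, is a Menshutkin-type alkylation of an azine at nitrogen by an alkyl halide.

From the structures alone, the forecaster reasoned that the step would run in a single stage. It expected the new bond to form while the old one stretched. The forecaster judged that the transition state would sit at the centre of the path. The forecaster expected C8-Cl9 to change ahead of N2-C8. It reasoned that breaking a polarised bond to a good leaving group should be easier than forming a bond to a nitrogen with a methyl group beside it. The forecaster thought the nitrogen a weak nucleophile. It expected that weakness and the neighbouring methyl group to push the barrier up.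

Turning to the calculation, what follows is electronic energy at B3LYP-D3(BJ)/ma-def2-SVP (with p functions on hydrogen) in a conductor-like polarizable continuum model of acetonitrile wherever nothing else is named, with each barrier counted from the complex of the two partners; the geometries were optimised in that medium too. For the bonds, by bond order is meant the Wiberg bond order in the IAO basis.

Look at the atoms N2, C8 and Cl9: at 4% of the stretch of the path in which the bonds change the electronic energy at B3LYP-D3(BJ)/ma-def2-SVP (with p functions on hydrogen) in a conductor-like polarizable continuum model of acetonitrile is 8.0 kcal/mol above the complex of the two partners, with N2-C8 at 2.60 Å (bond order 0.05), C8-Cl9 at 1.94 Å (0.86).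

Where does the transition state lie? The transition state comes at 40% of the stretch of the path in which the bonds change. The blind forecast that the transition state would be central does not hold: judged by how far the bond changes have come, the transition state is early.

How high is the barrier? The calculation gives a barrier in electronic energy above the complex of the two partners at ωB97M-V/def2-TZVP//B3LYP-D3(BJ)/ma-def2-SVP (with p functions on hydrogen) in a conductor-like polarizable continuum model of acetonitrile that comes to 22.7 kcal/mol. For the path itself there is a barrier in electronic energy above the complex of the two partners at B3LYP-D3(BJ)/ma-def2-SVP (with p functions on hydrogen) in a conductor-like polarizable continuum model of acetonitrile that comes to 16.2 kcal/mol. On the height of the climb, the blind forecast of 23.0 kcal/mol for the barrier in electronic energy above the complex of the two partners at B3LYP-D3(BJ)/ma-def2-SVP (with p functions on hydrogen) in a conductor-like polarizable continuum model of acetonitrile was 6.8 kcal/mol too high.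

Take each bond on its own: C8-Cl9 is half changed at 41% of the stretch of the path in which the bonds change, and N2-C8 is half changed at 57% of that stretch. The blind forecast that the path would run in one stage holds: along the path the bonds change in one stage. As to the sequence, the forecast that C8-Cl9 would change before N2-C8 along the path has the numbers leaning in its favour: they put C8-Cl9 ahead, though not by enough on every measure for a firm call.

Now N2-C8 and C8-Cl9 once more: at 73% of the stretch of the path in which the bonds change the electronic energy at B3LYP-D3(BJ)/ma-def2-SVP (with p functions on hydrogen) in a conductor-like polarizable continuum model of acetonitrile is 6.2 kcal/mol above the complex of the two partners, with N2-C8 at 1.90 Å (bond order 0.66), C8-Cl9 at 2.67 Å (0.13).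

The point at 73% of that stretch is not the path's end: its energy stands 30.3 kcal/mol above the minimum at the product end of the path. The calculation finds a -24.1 kcal/mol reaction energy in electronic energy between the minima at the two ends of the path at B3LYP-D3(BJ)/ma-def2-SVP (with p functions on hydrogen) in a conductor-like polarizable continuum model of acetonitrile. On the same geometries the more reliable ωB97M-V/def2-TZVP gives this step a reaction energy of -16.4 kcal/mol.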